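`C=C[C:3](=O)[CH2:6][CH:8](C)N`

A ring of four atoms, C3, C6, C8 and H8, holds the bonds that change at the saddle point of this reaction: `C=C[C:3](=O)[CH2:6][CH:8](C)N>>C[C:8](N)=[CH2:6].C=C[CH:3]=O`. The class of this step gathers steps that start from one molecule, drawn from two public data sets and recomputed at one level, in each of which, as here, a carbon-hydrogen bond forms, a carbon-carbon bond breaks, a carbon-hydrogen bond breaks and a carbon-carbon single bond becomes a double bond. The class takes in which changing bonds share an atom and leaves out all else in a structure; in size the members go up to 10 non-hydrogen atoms. The reactant is an open-chain ketone that carries an amino group on its chain, and it is neutral, as are both products. Its carbonyl carbon C3 bears the oxygen and a vinyl group and is joined to C6, a methylene carbon with two hydrogens. C6 is joined in turn to C8, which bears a methyl group, an amino group and the hydrogen H8. In this molecule C3 and H8 stand at the two ends of the sequence C3, C6, C8, H8, with no bond between them. C3-H8 forms, and C8-H8 breaks. C6-C3 breaks, and this parts the chain into two molecules. C8-C6 rises to a double bond. One product is an enamine, whose new carbon-carbon double bond joins C8, the carbon with the methyl and amino groups, to C6, now a methylene end. The other product is an aldehyde with a vinyl group, in which C3 now bears the former H8 as the aldehyde hydrogen. One level throughout, B3LYP-D3(BJ)/def2-SVP, geometries and harmonic frequencies included; 298.15 K, an ideal gas at 1 atm; in this class one molecule passes through the saddle point; each barrier is taken from the minimum at the reactant end of the path. A free energy of activation holds more than the electronic barrier: the changes in zero-point energy and thermal enthalpy, and the entropy change times minus the temperature. In free energy the barrier of this step reads 54.0 kcal/mol, in electronic energy 55.8 kcal/mol: they differ by the correction, -1.8 kcal/mol. Among 270 steps of this class the correction runs from -6.1 kcal/mol to -2.0 kcal/mol in four cases of five, with -3.1 kcal/mol as its median; the step told here lies over that range. With only the electronic barrier of a further step in hand: take off 3.1 kcal/mol, keep 3.0 kcal/mol as margin; at least four of five counted steps lay inside. The rule's answer for this step is 52.7 kcal/mol, the calculated barrier 54.0 kcal/mol; they part by 1.3 kcal/mol: inside the margin; the margin is the greater distance from the median to an end of the range, so a step past the end nearer the median may still fall inside it.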